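What actually happens, bond by bond, when this molecule reacts: `CC(C)[C:9]1=[CH:1][C:4](=O)[C:6]1(C)C>>CC(C)[C:9]([CH:1]=[C:4]=O)=[C:6](C)C`?

Let's begin with what sits around the reacting atoms, since all of that can be read from the drawing. C6 carries two methyl groups and is joined to C9, which carries the isopropyl group. C1 bears a single hydrogen and links C9 to C4, and C4 is the carbonyl carbon. The reactant holds a four-membered ring.

Now compare the two sides of the arrow. C4-C6 breaks, and the ring is gone. C9-C6 rises to a double bond, C4-C1 rises to a double bond, and C1-C9 drops to a single bond. As drawn, from left to right, this step is an electrocyclic ring opening of a cyclobutenone to a vinylketene.

That leaves several open questions. How stretched is the breaking bond at the saddle point? Have the three other bonds moved along with it? Does either end of the breaking bond take on charge? And what does the passage cost? Before we take these in turn, a word on our measures: the bond orders are of Wiberg's kind, in the IAO basis and the charges are IAO charges, at B3LYP-D3(BJ)/def2-SVP.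

Start with the stretch. The calculation describes the breaking bond as C4-C6 at 1.57 Å at the reactant end of the path, and then as C4-C6 at 2.10 Å at the transition state. How far has its bond order moved? C4-C6 stands at 58% of its change in bond order.

Next, the whole set of bonds. The optimised saddle point has C4-C6 with a bond order of 0.40, C4-C1 with a bond order of 1.37 and C9-C6 with a bond order of 1.30. The bond that started out double appears there as C1-C9 with a bond order of 1.36.

What about charge at the two ends of the breaking bond? For the carbonyl end we find a charge of 0.37 e on C4 at the reactant end of the path and a charge of 0.38 e on C4 at the transition state. For the end with the two methyl groups we find a charge of -0.01 e on C6 at the reactant end of the path and a charge of -0.04 e on C6 at the transition state.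

Where does this point lie between the two ends of the path? This is a central transition state. And how many stages does the passage have? The path has a single stage.

Now we turn to energies: the level is ωB97M-V/def2-TZVP//B3LYP-D3(BJ)/def2-SVP in the gas phase, the energies are given in free energy (low modes after Grimme, 1 M) and a barrier is counted from the minimum at the reactant end of the path, unless something else is named. How high is the climb? The computed answer is a 30.5 kcal/mol barrier above the minimum at the reactant end of the path, in free energy (low modes after Grimme, 1 M) at ωB97M-V/def2-TZVP//B3LYP-D3(BJ)/def2-SVP in the gas phase. And where does the step end? The open-chain product closes the path with a reaction energy that comes to 2.6 kcal/mol between the minima at the two ends of the path, in free energy (low modes after Grimme, 1 M) at ωB97M-V/def2-TZVP//B3LYP-D3(BJ)/def2-SVP in the gas phase.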